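Start with the groups at the reacting atoms, which you can read straight off the drawing: `CC[C:8](/[CH:7]=[N:9]/c1ccc(F)cc1)=[N+:2]=[N-:1]>>CC[c:8]1[cH:7][n:9](-c2ccc(F)cc2)[n:1][n:2]1`. As drawn, from left to right, this step is a ring closure of an alpha-diazoimine to a 1,2,3-triazole. What sits on C8? An ethyl group and the diazo unit, with N2 bound to C8 and N1 at the end of the chain; N2 carries the formal plus charge and N1 the formal minus. Next to C8 stands C7, which bears one hydrogen and is joined by a double bond to N9. And N9? It carries a phenyl ring with fluorine at the para position. Now trace the chain: N1, N2, C8, C7, N9, five atoms in a row. Which bond is new? N9-N1 forms, and it closes a five-membered ring. C7-C8 rises to a double bond, and N9-C7 and C8-N2 each drop to a single bond. What does the product, `CC[c:8]1[cH:7][n:9](-c2ccc(F)cc2)[n:1][n:2]1`, show you? No atom in it has a formal charge, and N9 now bears C7, N1 and the aryl ring.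
On geometries from B3LYP-D3(BJ)/def2-SVP throughout: electronic energies in the gas phase, with barriers from the minimum at the reactant end of the path. Between B3LYP-D3(BJ)/def2-SVP and ωB97M-V/def2-TZVP this step's barrier moves by +2.1 kcal/mol: from 7.0 kcal/mol to 9.1 kcal/mol. In its class the 39 steps computed alike have a median move of +2.3 kcal/mol; eight of ten are found in the span from +2.0 kcal/mol to +2.3 kcal/mol: this step lies inside that span. To estimate the barrier at ωB97M-V/def2-TZVP of a next step computed alike, take its barrier at B3LYP-D3(BJ)/def2-SVP, add the median of the class and keep 0.3 kcal/mol as allowance; eight of ten or more of the counted steps lay inside. With no median added, this step's two barriers, 7.0 kcal/mol and 9.1 kcal/mol, are 2.1 kcal/mol apart; the class's median added gives a sum of 9.3 kcal/mol, 0.2 kcal/mol away: within the allowance. This step is not among the 39 steps counted.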